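Two bonds have to be made in the step `[CH:6]#[N+:5][CH2-:8].FC(F)[C:1]#[CH:2]>>FC(F)[C:1]1=[CH:2][CH2:8][N:5]=[CH:6]1`: C6-C1 and C8-C2, and the drawing marks none as broken. One partner, `[CH:6]#[N+:5][CH2-:8]`, is a three-atom chain, C6, N5, C8, with a formal positive charge on N5 and a formal negative charge on the methylene end C8; C6 bears one hydrogen and is joined to N5 by a triple bond. The other partner, `[CH:2]#[C:1]C(F)F`, is an alkyne whose C1 carries the difluoromethyl group and whose C2 bears a hydrogen. C6 is to bond to C1, the carbon with the substituent, and C8 to C2, the terminal carbon.

The step drawn here, read from left to right, is a 1,3-dipolar cycloaddition of a nitrile ylide to an alkyne.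

The product, `FC(F)[C:1]1=[CH:2][CH2:8][N:5]=[CH:6]1`, holds a five-membered ring and no formal charges. Read round that ring, the atoms run C1, C2, C8, N5, C6, which places N5 between C8 and C6. C1-C2, drawn triple in the alkyne, stands double in the ring, and the carbon-nitrogen triple bond of the chain likewise stands double there. Every hydrogen stays on its carbon as drawn: C6 and C2 keep one each, C8 keeps two, and the difluoromethyl group stays on C1. N5 bears no hydrogen on either side.

Barriers are counted from the complex of the two partners; unless something else is named they are given in electronic energy, in the gas phase, at B3LYP-D3(BJ)/def2-SVP. By bond order is meant the Wiberg bond order in the IAO basis, by charge the IAO charge. The path has a single stage.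

Where does the transition state lie? The transition state comes at 27% of the stretch of the path in which the bonds change. How far have the two forming bonds come at that saddle point? The two forming bonds have made 18% of their change in bond order at the transition state, on average: by that measure (under 40% early, over 60% late) it is early; where it lies on the way, in per cent of the stretch, is another measure.

The atoms to watch on the climb are the pairs C6 with C1 and C8 with C2. 25% into the stretch of the path in which the bonds change, the electronic energy at B3LYP-D3(BJ)/def2-SVP in the gas phase stands at 7.0 kcal/mol above the complex of the two partners; C6-C1 is 2.46 Å long (bond order 0.17), C8-C2 is 2.54 Å long (0.18). How high is the climb? The calculation gives for this step a barrier in electronic energy above the complex of the two partners at B3LYP-D3(BJ)/def2-SVP in the gas phase that comes to 7.0 kcal/mol. Beside it stands a barrier in electronic energy above the complex of the two partners at ωB97M-V/def2-TZVP//B3LYP-D3(BJ)/def2-SVP in the gas phase that comes to 7.9 kcal/mol.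

On the far side of the saddle point, the same pairs, C6 with C1 and C8 with C2, are read once more. 98% into the stretch of the path in which the bonds change, the electronic energy at B3LYP-D3(BJ)/def2-SVP in the gas phase stands at 75.3 kcal/mol below the complex of the two partners; C6-C1 is 1.57 Å long (bond order 1.01), C8-C2 is 1.65 Å long (0.97). At 98% of that stretch the path is not yet at its end: the energy there lies 16.8 kcal/mol above the minimum at the product end of the path. The whole path carries a reaction energy in electronic energy between the minima at the two ends of the path at B3LYP-D3(BJ)/def2-SVP in the gas phase that comes to -92.1 kcal/mol.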